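What is the barrier of the step `C[C@@H:5]1[CH:3]=[C:9](c2cccc([N+](=O)[O-])c2)[CH2:4][C:6]1=[O:1]>>C/[CH:5]=[CH:3]\[C:9](c1cccc([N+](=O)[O-])c1)=[CH2:4].[C-:6]#[O+:1]`, given that one and the same saddle point can be quoted as several different numbers?

The reactant is a five-membered ring ketone. The carbonyl carbon C6 carries O1 and stands between C5 and C4. C5 carries the methyl group, and C4 is a methylene carbon. C4 is bonded to C9, which bears the nitrophenyl group, and C9 is double-bonded to C3, the ring atom next to C5. Two bonds must break, C5-C6 and C4-C6, and C6 leaves with O1 as carbon monoxide, with C6-O1 rising to a triple bond. In what remains, the diene `[CH2:4]=[C:9](/[CH:3]=[CH:5]\C)c1cccc([N+](=O)[O-])c1`, C5-C3 rises to a double bond, C9-C4 rises to a double bond, and C3-C9 drops to a single bond.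

As drawn, from left to right, this step is a cheletropic loss of carbon monoxide from a cyclic ketone to a diene.

How high is the barrier of this step? How far does the number move from one kind of energy to the next, and how far from one level to another?

What follows is electronic energy at ωB97M-V/def2-TZVP on geometries from B3LYP-D3(BJ)/def2-SVP in the gas phase wherever nothing else is named, with each barrier counted from the reactant at its lowest located minimum. The calculation finds a barrier in electronic energy above the reactant at its lowest located minimum at ωB97M-V/def2-TZVP//B3LYP-D3(BJ)/def2-SVP in the gas phase that comes to 60.0 kcal/mol.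

Zero-point energy is the next kind, and here the step has a barrier in electronic energy with zero-point energy above the reactant at its lowest located minimum at ωB97M-V/def2-TZVP//B3LYP-D3(BJ)/def2-SVP in the gas phase that comes to 57.3 kcal/mol. Going from electronic energy to electronic energy with zero-point energy at B3LYP-D3(BJ)/def2-SVP in the gas phase lowers the barrier, counted from the reactant at its lowest located minimum, by 2.6 kcal/mol.

The enthalpy of activation is the enthalpy of the saddle point minus that of the reactant, each made up of the electronic energy, the zero-point energy and the thermal terms at the chosen temperature. For this saddle point the computed value is a barrier in enthalpy above the reactant at its lowest located minimum at ωB97M-V/def2-TZVP//B3LYP-D3(BJ)/def2-SVP in the gas phase that comes to 57.8 kcal/mol. Going from electronic energy to enthalpy at B3LYP-D3(BJ)/def2-SVP in the gas phase lowers the barrier, counted from the reactant at its lowest located minimum, by 2.2 kcal/mol.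

Free energy comes next, with a barrier in free energy (harmonic, 1 atm) above the reactant at its lowest located minimum at ωB97M-V/def2-TZVP//B3LYP-D3(BJ)/def2-SVP in the gas phase that comes to 56.9 kcal/mol. Going from electronic energy to free energy (harmonic, 1 atm) at B3LYP-D3(BJ)/def2-SVP in the gas phase lowers the barrier, counted from the reactant at its lowest located minimum, by 3.1 kcal/mol. The treatment of the low modes is the next setting, and it gives a barrier in free energy (low modes after Grimme, 1 atm) above the reactant at its lowest located minimum at ωB97M-V/def2-TZVP//B3LYP-D3(BJ)/def2-SVP in the gas phase that comes to 56.9 kcal/mol. Going from electronic energy to free energy (low modes after Grimme, 1 atm) at B3LYP-D3(BJ)/def2-SVP in the gas phase lowers the barrier, counted from the reactant at its lowest located minimum, by 3.0 kcal/mol. The standard state is the last setting. Here the step has a barrier in free energy (harmonic, 1 M) above the reactant at its lowest located minimum at ωB97M-V/def2-TZVP//B3LYP-D3(BJ)/def2-SVP in the gas phase that comes to 56.9 kcal/mol. With both settings changed, the step has a barrier in free energy (low modes after Grimme, 1 M) above the reactant at its lowest located minimum at ωB97M-V/def2-TZVP//B3LYP-D3(BJ)/def2-SVP in the gas phase that comes to 56.9 kcal/mol.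

What do other levels give on the same geometries? On the geometries optimised at B3LYP-D3(BJ)/def2-SVP, the saddle point's and those of the minima on both sides, the barrier in electronic energy above the reactant at its lowest located minimum in the gas phase comes to 57.7 kcal/mol at B3LYP-D3(BJ)/def2-SVP, 59.4 kcal/mol at M06-2X/6-31G(d), 64.9 kcal/mol at PBE0-D3(BJ)/def2-SVP, 66.3 kcal/mol at ωB97X-D/def2-SVP and 60.0 kcal/mol at ωB97M-V/def2-TZVP. Each can be set against the level of the geometries. For the first of them, in electronic energy in the gas phase, the change from B3LYP-D3(BJ)/def2-SVP to M06-2X/6-31G(d)//B3LYP-D3(BJ)/def2-SVP raises the barrier, counted from the reactant at its lowest located minimum, by 1.7 kcal/mol. Next, in electronic energy in the gas phase, the change from B3LYP-D3(BJ)/def2-SVP to PBE0-D3(BJ)/def2-SVP//B3LYP-D3(BJ)/def2-SVP raises the barrier, counted from the reactant at its lowest located minimum, by 7.2 kcal/mol. Finally, in electronic energy in the gas phase, the change from B3LYP-D3(BJ)/def2-SVP to ωB97X-D/def2-SVP//B3LYP-D3(BJ)/def2-SVP raises the barrier, counted from the reactant at its lowest located minimum, by 8.6 kcal/mol.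

Where does the step lead? The path has a 24.9 kcal/mol reaction energy in electronic energy between the minima at the two ends of the path at ωB97M-V/def2-TZVP//B3LYP-D3(BJ)/def2-SVP in the gas phase. The same path shows a 29.7 kcal/mol reaction energy in electronic energy between the minima at the two ends of the path at B3LYP-D3(BJ)/def2-SVP in the gas phase.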